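How high is the barrier of the step `COCc1ccc[n:3]c1.CO[CH2:8][Br:7]>>COCc1ccc[n+:3]([CH2:8]OC)c1.[Br-:7]`, how long are N3-C8 and C8-Br7 at its transition state, and where on the path does that transition state stand?

At the first look the forecaster reasoned that charge would be created from neutral partners and that a polar medium would ease the climb. The step drawn here, read from left to right, is a Menshutkin-type alkylation of an azine at nitrogen by an alkyl halide. Partner A is `COCc1ccc[n:3]c1`, which bears N3, and partner B is `CO[CH2:8][Br:7]`, which bears Br7 and C8. The ring of partner A has six atoms, with N3 among them and a methoxymethyl group at the position meta to N3. In partner B, C8 carries the bromine and a methoxy oxygen. N3-C8 forms and C8-Br7 breaks in the same step, which leaves a ring cation with the methoxymethyl unit of partner B on N3, and a free bromide.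

The forecaster reasoned that the oxygen on C8 would donate lone-pair density into that carbon as C8-Br7 stretched. It argued that positive charge at C8 would be well stabilised. It expected a transition state with a more carbocation-like geometry for that reason. The forecaster expected C8-Br7 to be stretched beyond its usual transition-state length and N3-C8 to stay quite long. The forecaster judged the methoxymethyl group to be only weakly withdrawing. It expected the lone pair on N3 to attack with unperturbed nucleophilicity. The forecaster concluded that the leaving group, the activated carbon and the medium would all ease the barrier. The forecaster judged that both bonds would be long and that charge would be only partly transferred to bromine. It concluded that the transition state would be central.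

Now the calculation, beginning with the overall form of the path. The path runs in one stage. The bond that breaks is the natural place to start. In the calculation the path sets out from a C8-Br7 distance of 2.08 Å at the reactant end of the path. The saddle point then has a C8-Br7 distance of 2.57 Å at the transition state. The forecast of 2.55 Å for C8-Br7 came out 0.02 Å too short, which counts as a hit.

The bond that forms is next. The optimised structure holds an N3-C8 distance of 2.48 Å. The forecast of 2.25 Å for N3-C8 came out 0.23 Å too short. The path ends with an N3-C8 distance of 1.50 Å at the product end of the path.

The next question is the position of the transition state on the path. The bond orders are of Wiberg's kind, in the IAO basis and the charges are IAO charges, at B3LYP-D3(BJ)/ma-def2-SVP (with p functions on hydrogen). The saddle point shows an N3-C8 bond order of 0.14 at the transition state and a C8-Br7 bond order of 0.39. Measured against the two ends of the path, N3-C8 stands at 14% of its change in bond order, and C8-Br7 stands at 53% of its change in bond order. The two forming and breaking bonds have made 34% of their change in bond order on average. The blind forecast that the transition state would be central does not hold: the transition state is early. As for the two bonds, at the transition state, C8-Br7 is further along than N3-C8.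

The three reacting atoms can be read one at a time. N3 has a charge of -0.31 e on N3 at the reactant end of the path and a charge of -0.26 e on N3 at the transition state. On C8 the calculation places a charge of -0.03 e on C8 at the reactant end of the path and a charge of 0.10 e on C8 at the transition state. Br7 carries a charge of -0.25 e on Br7 at the reactant end of the path and a charge of -0.68 e on Br7 at the transition state.

The frontier orbitals of the separate partners come next. The gap from the HOMO of partner A to the LUMO of partner B at B3LYP-D3(BJ)/ma-def2-SVP (with p functions on hydrogen), 6.4 eV, and the gap from the HOMO of partner B to the LUMO of partner A at B3LYP-D3(BJ)/ma-def2-SVP (with p functions on hydrogen), 6.5 eV, are about the same.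

The energies remain. What follows is enthalpy at ωB97M-V/def2-TZVP on geometries from B3LYP-D3(BJ)/ma-def2-SVP (with p functions on hydrogen) in a conductor-like polarizable continuum model of acetonitrile wherever nothing else is named, with each barrier counted from the separated molecules; the geometries were optimised in that medium too. The shapes of the two partners at the saddle point have their price, and for the pyridine ring the calculation assigns 0.1 kcal/mol of electronic energy to distort partner A into its transition-state shape at B3LYP-D3(BJ)/ma-def2-SVP (with p functions on hydrogen) in a conductor-like polarizable continuum model of acetonitrile. Partner B needs 7.5 kcal/mol of electronic energy to distort partner B into its transition-state shape at B3LYP-D3(BJ)/ma-def2-SVP (with p functions on hydrogen) in a conductor-like polarizable continuum model of acetonitrile. Between the two distorted partners stands an electronic interaction energy of -6.1 kcal/mol between the two distorted partners at the transition state at B3LYP-D3(BJ)/ma-def2-SVP (with p functions on hydrogen) in a conductor-like polarizable continuum model of acetonitrile.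

The two ends of the step are related by a reaction energy in enthalpy between the separate, relaxed molecules of the two sides at ωB97M-V/def2-TZVP//B3LYP-D3(BJ)/ma-def2-SVP (with p functions on hydrogen) in a conductor-like polarizable continuum model of acetonitrile that comes to -14.8 kcal/mol. The last question is the height of the climb, and for it the calculation arrives at a barrier in enthalpy above the separated molecules at ωB97M-V/def2-TZVP//B3LYP-D3(BJ)/ma-def2-SVP (with p functions on hydrogen) in a conductor-like polarizable continuum model of acetonitrile that comes to 5.7 kcal/mol. The blind forecast of 12.0 kcal/mol for the barrier in enthalpy above the separated molecules at ωB97M-V/def2-TZVP//B3LYP-D3(BJ)/ma-def2-SVP (with p functions on hydrogen) in a conductor-like polarizable continuum model of acetonitrile came out 6.3 kcal/mol too high.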